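Start with the groups on and next to the reacting atoms, and read them off the drawing: `CC(=O)[CH:2]=[N+:9]=[N-:3].C[C:8](C)=[CH2:4]>>CC(=O)[C@H:2]1[N:9]=[N:3][CH2:4][C:8]1(C)C`. As drawn, from left to right, this step is a 1,3-dipolar cycloaddition of a diazo compound to an alkene.

What sits at the reacting atoms of the diazo compound `CC(=O)[CH:2]=[N+:9]=[N-:3]`? C2 carries one hydrogen and an acetyl group, and the carbonyl carbon of that group stands right next to C2. C2 is joined by a double bond to N9, which bears the formal positive charge. N9 is joined by a double bond to the end nitrogen N3, which bears the formal negative charge.

And the alkene `[CH2:4]=[C:8](C)C`? Its double bond runs between C8 and C4. C8 carries two methyl groups and no hydrogen. C4 is a methylene end, with two hydrogens and no other group.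

Which bonds change? Look at the two ends of the diazo unit, C2 and N3, and at the two carbons of the alkene. C2-C8 forms, joining the carbon with the acetyl group to the carbon with the two methyl groups. N3-C4 forms, joining the end nitrogen to the methylene end. C2-N9 drops to a single bond, and C8-C4 drops to a single bond. Between N9 and N3 you see a double bond drawn on both sides of the arrow. At the saddle point the reacting atoms C2, N9, N3, C4 and C8 form a ring of five atoms, and the carbonyl of the acetyl group is turned s-trans to the reacting C2-N9 double bond.

What is new in the product `CC(=O)[C@H:2]1[N:9]=[N:3][CH2:4][C:8]1(C)C`? A ring of five atoms, with its two nitrogens free of formal charges, and C2 drawn as a stereocentre that bears the hydrogen and the acetyl group.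

Both barriers count from the separated molecules, at B3LYP-D3(BJ)/def2-SVP in the gas phase, with geometries and harmonic frequencies of that level; in this class two molecules meet at the saddle point. Added here is the change in zero-point energy, the energy that a molecule's vibrations keep even at absolute zero. This reaction's barrier: 17.6 kcal/mol in electronic energy, 19.2 kcal/mol with zero-point energy; the correction is +1.6 kcal/mol. 641 reactions of the class are counted: their median correction is +1.6 kcal/mol, and four of five run from +1.2 kcal/mol to +2.0 kcal/mol. For a further reaction of the class: its electronic barrier plus 1.6 kcal/mol, margin 0.4 kcal/mol: enough in at least four of five counted reactions. For this reaction the sum is 19.2 kcal/mol, the computed barrier 19.2 kcal/mol: a gap of 0.0 kcal/mol, inside the margin.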